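`Clc1ccc(/[CH:1]=[S+:9]/[O-:5])cc1.CS[C:4]#[CH:2]`

A chlorophenyl ring and a hydrogen sit on C1, which is double-bonded to S9. S9 carries O5, with a formal positive charge on sulfur and a formal negative charge on oxygen. In the other partner a methylthio group sits on C4, and C2, at the other end of the triple bond, carries only a hydrogen. The reaction as drawn is `Clc1ccc(/[CH:1]=[S+:9]/[O-:5])cc1.CS[C:4]#[CH:2]>>CS[C:4]1=[CH:2][C@@H:1](c2ccc(Cl)cc2)[S:9][O:5]1`. The step drawn here, read from left to right, is a 1,3-dipolar cycloaddition of a sulfine (a thiocarbonyl oxide) to an alkyne.

Which bonds change? The new bonds are C1-C2 and O5-C4. C2-C4 drops to a double bond, and C1-S9 drops to a single bond. The product holds a five-membered ring.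

How high should the climb be? The forecaster reasoned that the chlorophenyl ring would make the sulfine a little more electrophilic, but that it would add a cost at the carbon end. It also expected the mismatch between the bent dipole and the linear alkyne to lift the barrier.

How much energy should the step release? The forecaster reasoned that two sigma bonds would be gained while two pi bonds would be lost. It expected a weak sulfur-oxygen single bond in the product and a clearly downhill step.

How high is the barrier in the calculation? What follows is electronic energy at ωB97M-V/def2-TZVP on geometries from B3LYP-D3(BJ)/def2-SVP in the gas phase wherever nothing else is named, with each barrier counted from the separated molecules. The calculation gives a barrier of 15.1 kcal/mol in electronic energy above the separated molecules at ωB97M-V/def2-TZVP//B3LYP-D3(BJ)/def2-SVP in the gas phase. The blind forecast of 18.0 kcal/mol for the barrier in electronic energy above the separated molecules at ωB97M-V/def2-TZVP//B3LYP-D3(BJ)/def2-SVP in the gas phase was 2.9 kcal/mol too high.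

From where is that barrier counted? The separated molecules are one zero. The minimum at the reactant end of the path is the complex of the two partners, and from there the computed saddle point stands at a barrier of 21.7 kcal/mol in electronic energy above the complex of the two partners at ωB97M-V/def2-TZVP//B3LYP-D3(BJ)/def2-SVP in the gas phase.

How far apart do the two zeros lie at the level of the geometries? Counted from the complex of the two partners the barrier in electronic energy at B3LYP-D3(BJ)/def2-SVP in the gas phase is 10.0 kcal/mol higher than counted from the separated molecules. Keep basis-set superposition in mind: with a double-zeta basis, partners that sit close use each other's basis functions, so the complex and the saddle point both come out a few kcal/mol too low relative to the separated molecules.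

What do other levels make of the same structures? Side by side, the barrier in electronic energy above the separated molecules in the gas phase, always with the saddle point and the minima on both sides as optimised at B3LYP-D3(BJ)/def2-SVP, comes to 3.9 kcal/mol at B3LYP-D3(BJ)/def2-SVP, 10.7 kcal/mol at B3LYP/6-31G(d), 8.8 kcal/mol at M06-2X/6-31G(d), 9.5 kcal/mol at ωB97X-D/def2-SVP and 15.1 kcal/mol at ωB97M-V/def2-TZVP. Taking the shifts in turn, set against B3LYP-D3(BJ)/def2-SVP, B3LYP/6-31G(d)//B3LYP-D3(BJ)/def2-SVP raises the barrier, counted from the separated molecules, by 6.9 kcal/mol, both in electronic energy in the gas phase. Next, set against B3LYP-D3(BJ)/def2-SVP, M06-2X/6-31G(d)//B3LYP-D3(BJ)/def2-SVP raises the barrier, counted from the separated molecules, by 4.9 kcal/mol, both in electronic energy in the gas phase. The third shift completes the set: set against B3LYP-D3(BJ)/def2-SVP, ωB97X-D/def2-SVP//B3LYP-D3(BJ)/def2-SVP raises the barrier, counted from the separated molecules, by 5.7 kcal/mol, both in electronic energy in the gas phase.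

What does a continuum medium do? The first pair of models gives this result: going from the gas phase to a conductor-like polarizable continuum model of acetonitrile at B3LYP-D3(BJ)/def2-SVP, in electronic energy, raises the barrier, counted from the separated molecules, by 3.2 kcal/mol, and going from the gas phase to the SMD (solvation model based on density) continuum model of acetonitrile at B3LYP-D3(BJ)/def2-SVP, in electronic energy, raises the barrier, counted from the separated molecules, by 2.6 kcal/mol. In the second pair, going from the gas phase to a conductor-like polarizable continuum model of toluene at B3LYP-D3(BJ)/def2-SVP, in electronic energy, raises the barrier, counted from the separated molecules, by 1.8 kcal/mol, and going from the gas phase to the SMD (solvation model based on density) continuum model of toluene at B3LYP-D3(BJ)/def2-SVP, in electronic energy, raises the barrier, counted from the separated molecules, by 1.4 kcal/mol.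

Where does the step lead? The step has a reaction energy in electronic energy between the separate, relaxed molecules of the two sides at ωB97M-V/def2-TZVP//B3LYP-D3(BJ)/def2-SVP in the gas phase that comes to -53.2 kcal/mol. The blind forecast of -33.0 kcal/mol for the reaction energy in electronic energy between the separate, relaxed molecules of the two sides at ωB97M-V/def2-TZVP//B3LYP-D3(BJ)/def2-SVP in the gas phase was 20.2 kcal/mol too high. The path has a reaction energy in electronic energy between the minima at the two ends of the path at ωB97M-V/def2-TZVP//B3LYP-D3(BJ)/def2-SVP in the gas phase that comes to -46.2 kcal/mol. The same path also has a reaction energy in electronic energy between the minima at the two ends of the path at B3LYP-D3(BJ)/def2-SVP in the gas phase that comes to -52.4 kcal/mol.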